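Question: for the hydrogen shift `NC=[C:4]=[CH:6][NH2:9]>>N/C=[CH:4]\[C-:6]=[NH2+:9]`, follow the path from the reactant end to the product end and say where the transition state lies and how high the barrier is.

Two bonds carry the step: C4-H6 forms and C6-H6 breaks. The reactant `NC=[C:4]=[CH:6][NH2:9]` has a chain of three carbon atoms joined by two cumulated double bonds, with an amino group at each end. C4 is the middle carbon of that chain and bears no hydrogen. C6 is the neighbouring end carbon, and it holds H6 and the amino nitrogen N9. In the product `N/C=[CH:4]\[C-:6]=[NH2+:9]` the former H6 stands on C4, C6 is drawn with a negative formal charge, and N9 is drawn with a positive one. As drawn, N9-C6 rises to a double bond and C6-C4 drops to a single bond. H6 moves between two carbon atoms that are bonded to each other, so C4, C6 and H6 make a ring of three atoms while the hydrogen is in transit. N9 stands outside that ring.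

The structures leave these questions open. Where does H6 stand between C6 and C4 at given points of the path? Where on the path is the top? How high is it?

Two conventions come before any value. For the bonds, bond orders are Wiberg bond orders in the IAO basis. For the energies, the level is B3LYP-D3(BJ)/def2-SVP in the gas phase and the energies are given in electronic energy, unless something else is named; a barrier is counted from the minimum at the reactant end of the path.

The thing to look at on the reactant side of the path is the hydrogen, still drawn on C6, and its distance to C4. In the calculation, at 23% of the stretch of the path in which the bonds change the electronic energy at B3LYP-D3(BJ)/def2-SVP in the gas phase is 48.7 kcal/mol above the minimum at the reactant end of the path, with C4-H6 at 1.52 Å (bond order 0.18), C6-H6 at 1.20 Å (0.71).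

Where is the top of the path? The computed path shows that the transition state lies at 42% of the stretch of the path in which the bonds change. On the character of that saddle point, judged by how far the bond changes have come, the transition state is central. How far along is each of the two bonds to hydrogen when its change reaches the midpoint? For the new bond, C4-H6 is half changed at 45% of the stretch of the path in which the bonds change. For the old bond, C6-H6 is half changed at 41% of that stretch. Does a minimum interrupt the transfer? In the computed profile, the path runs in one stage.

Beyond the top, the same two distances are again what to look at, now with H6 on its way to the position it holds in the product. Here at 52% of the stretch of the path in which the bonds change the electronic energy at B3LYP-D3(BJ)/def2-SVP in the gas phase is 53.8 kcal/mol above the minimum at the reactant end of the path, with C4-H6 at 1.26 Å (bond order 0.56), C6-H6 at 1.40 Å (0.32).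

What remains is the height of the top itself. The geometry's own level yields a 55.7 kcal/mol barrier in electronic energy above the minimum at the reactant end of the path at B3LYP-D3(BJ)/def2-SVP in the gas phase. A single-point energy on the same structures comes to a 55.7 kcal/mol barrier in electronic energy above the minimum at the reactant end of the path at ωB97M-V/def2-TZVP//B3LYP-D3(BJ)/def2-SVP in the gas phase.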